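Before trusting any energy, look at what is drawn. The diazo compound `CC[C:8](C)=[N+:3]=[N-:9]` carries an ethyl and a methyl group on C8, with N3 and N9 in a row behind that carbon. The alkyne `COC(=O)OC[C:2]#[CH:1]` has a bare hydrogen on C1, while C2 bears a methylene group tied through oxygen to the carbonate.

What must be settled first is which end meets which. Two pairings exist, and each one makes two new bonds. In the substituted carbon at nitrogen path, drawn as `CC[C:8](C)=[N+:3]=[N-:9].COC(=O)OC[C:2]#[CH:1]>>CC[C@:8]1(C)[N:3]=[N:9][C:2](COC(=O)OC)=[CH:1]1`, C8-C1 forms and N9-C2 forms, giving `CC[C@@:8]1(C)[CH:1]=[C:2](COC(=O)OC)[N:9]=[N:3]1`, with C2 now bound to nitrogen. In the substituted carbon at carbon path, drawn as `CC[C:8](C)=[N+:3]=[N-:9].COC(=O)OC[C:2]#[CH:1]>>CC[C@@:8]1(C)[N:3]=[N:9][CH:1]=[C:2]1COC(=O)OC`, C8-C2 forms and N9-C1 forms, giving `CC[C@@:8]1(C)[N:3]=[N:9][CH:1]=[C:2]1COC(=O)OC`, with C2 now bound to C8. Each product holds a ring of five atoms, and C8 keeps its ethyl and methyl groups as a ring atom. On both paths C8-N3 drops to a single bond, and C1-C2 drops from a triple to a double bond.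

Could the structures alone point one way? The forecaster reasoned that the two alkyl groups would push electron density into the diazo unit and make C8 its nucleophilic end. It reasoned that the terminal C1 would be the electronically suited partner for C8 and the more open site of approach. The forecaster argued that C8 meeting the substituted C2 would carry an extra penalty. The forecaster expected that the substituted carbon at nitrogen path would have the lower barrier, and that the two effects would reinforce each other in the gap.

Here the level is ωB97M-V/def2-TZVP//B3LYP-D3(BJ)/def2-SVP in the gas phase, energies are told in electronic energy and a barrier is measured from the separated molecules, save where something else is named. On the order of the two paths, the blind forecast that the substituted carbon at nitrogen path would have the lower barrier holds: the barrier in electronic energy above the separated molecules at ωB97M-V/def2-TZVP//B3LYP-D3(BJ)/def2-SVP in the gas phase on the substituted carbon at nitrogen path, 7.9 kcal/mol, is lower than that on the substituted carbon at carbon path, 9.3 kcal/mol. The blind forecast of 3.0 kcal/mol for the gap by which the substituted carbon at nitrogen path would lie below the other, both barriers taken in electronic energy above the separated molecules at ωB97M-V/def2-TZVP//B3LYP-D3(BJ)/def2-SVP in the gas phase, came out 1.6 kcal/mol too large, which counts as a hit.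

Two questions stay open: what do the saddle points look like, and what differs between them? By bond order is meant the Wiberg bond order in the IAO basis, by charge the IAO charge, at B3LYP-D3(BJ)/def2-SVP. How far apart are the reacting atoms on the substituted carbon at nitrogen path? The optimised structure has lengths of 2.22 Å for C8-C1 and 2.42 Å for N9-C2 at the transition state of the substituted carbon at nitrogen path. And on the other path? Its saddle point has lengths of 2.33 Å for C8-C2 and 2.28 Å for N9-C1 at the transition state of the substituted carbon at carbon path. How even is that second pair of bonds? C8-C2 and N9-C1 are about equally far along at the transition state of the substituted carbon at carbon path. And where do the saddle points stand on the way from reactants to products? The transition state is early in both paths.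

How large is the separation between the two barriers, stated on its own? The barrier in electronic energy above the separated molecules at ωB97M-V/def2-TZVP//B3LYP-D3(BJ)/def2-SVP in the gas phase of the substituted carbon at carbon path lies 1.4 kcal/mol above that of the substituted carbon at nitrogen path. The substituted carbon at nitrogen path is favoured over the substituted carbon at carbon path, of the paths computed.

What, then, differs between the saddle points? Begin with the diazo carbon, where the charge on C8 at the transition state of the substituted carbon at nitrogen path, 0.04 e, and that at the transition state of the substituted carbon at carbon path, 0.02 e, are about the same. The terminal nitrogen is the next atom to ask about: the charge on N9 at the transition state of the substituted carbon at nitrogen path, -0.13 e, is more negative than that at the transition state of the substituted carbon at carbon path, -0.10 e. Then come the alkyne carbons, which meet different partners on the two paths. The saddle point of the substituted carbon at nitrogen path has C1 with a charge of -0.24 e at the transition state of the substituted carbon at nitrogen path and C2 with a charge of -0.08 e. The saddle point of the other path has C1 with a charge of -0.23 e at the transition state of the substituted carbon at carbon path and C2 with a charge of -0.10 e.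

Might the gap mirror the products? The reaction energy in electronic energy between the separate, relaxed molecules of the two sides at ωB97M-V/def2-TZVP//B3LYP-D3(BJ)/def2-SVP in the gas phase on the substituted carbon at nitrogen path, -63.6 kcal/mol, and that on the substituted carbon at carbon path, -63.5 kcal/mol, are about the same.

A last question concerns the method: how do the two barriers look with the method used for the geometry? The barrier in electronic energy above the separated molecules at B3LYP-D3(BJ)/def2-SVP in the gas phase on the substituted carbon at nitrogen path, 4.7 kcal/mol, and that on the substituted carbon at carbon path, 5.6 kcal/mol, are about the same.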